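`C=CC[N:8]=[N+:4]=[N-:7].C[C:3]1=[CH:2]C1`

An allyl group sits on N8 of the azide `C=CC[N:8]=[N+:4]=[N-:7]`, attached through its methylene carbon, and its vinyl end lies two carbons away from N8. The azide chain runs from N8 through N4 to N7: N4, in the middle, carries a formal positive charge, and N7, at the free end, carries a formal negative charge and has no substituent. In the cyclopropene `C[C:3]1=[CH:2]C1`, the ring double bond joins C2 and C3. A methyl group sits on C3, and C2 carries one hydrogen. The third ring atom is a methylene carbon bonded to both C2 and C3. With its labels, the reaction is `C=CC[N:8]=[N+:4]=[N-:7].C[C:3]1=[CH:2]C1>>C=CC[N:8]1[N:4]=[N:7][C@:3]2(C)C[C@H:2]12`. Two bonds form in this step: N8-C2 forms between the allyl-bearing nitrogen and the hydrogen-bearing ring carbon, and N7-C3 forms between the free end of the azide and the methyl-bearing ring carbon. In the same step, N8-N4 drops to a single bond and C2-C3 drops to a single bond. The bond between N4 and N7 is drawn double in both the azide and the product. The product `C=CC[N:8]1[N:4]=[N:7][C@:3]2(C)C[C@H:2]12` carries no formal charges. Its five-membered ring contains N8, N4, N7, C3 and C2, and it shares the C2-C3 bond with a three-membered ring completed by the methylene carbon. The allyl group stays on N8, with its carbon-carbon double bond drawn as in the azide. The methyl group stays on C3, which is now bonded to N7, and the hydrogen stays on C2, which is now bonded to N8. N4 lies between N8 and N7 and bears no substituent. For this reaction's class there is a card, counted over 52 reactions that we computed ourselves; as drawn, each is a 1,3-dipolar cycloaddition of an azide to an alkene, and each has a path that joins its two ends; all of them pair an azide with a cyclopropene. Energies are electronic energies at ωB97M-V/def2-TZVP//B3LYP-D3(BJ)/def2-SVP in the gas phase; a barrier counts from the separated molecules. Eight of ten barriers of the card lie between 13.7 kcal/mol and 15.8 kcal/mol; the median is 14.8 kcal/mol. With each member left out in turn, the median of the others misses its barrier by 0.9 kcal/mol on the mean and comes within two kcal/mol for 90% of them. For this reaction the estimate, the median of the other members, is 14.7 kcal/mol. Its calculated barrier is 15.8 kcal/mol. Against the card's middle eight tenths this barrier lies at the span's upper edge. At 1.1 kcal/mol too low, the estimate's miss is about as large as the card's mean error of 0.9 kcal/mol. At the saddle point, N8-C2 measures 2.21 Å to 2.31 Å in eight of ten of the card's reactions, 2.25 Å by the card's estimate and 2.21 Å in the calculation; N7-C3 measures 2.19 Å to 2.26 Å in eight of ten of the card's reactions, 2.23 Å by the card's estimate and 2.27 Å in the calculation. The saddle point is early, judged by how far the bond changes have come.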